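`CCC(=O)/[C:8](C)=[S+:2]/[O-:1].FC(F)(F)[C:7]#[CH:6]`

We start with the ring of five atoms in which the bonds change, C8, S2, O1, C7 and C6, and we write the whole step on the board: `CCC(=O)/[C:8](C)=[S+:2]/[O-:1].FC(F)(F)[C:7]#[CH:6]>>CCC(=O)[C@:8]1(C)[S:2][O:1][C:7](C(F)(F)F)=[CH:6]1`. As drawn, from left to right, this step is a 1,3-dipolar cycloaddition of a sulfine (a thiocarbonyl oxide) to an alkyne. This sulfine has two forms, and this step starts from the one with the larger group on carbon across from the oxygen; its barrier and reaction energy count from that form alone.

Let us read the drawing. C8 carries a methyl group and the ketone chain, C7 carries the trifluoromethyl group, and C6 carries a hydrogen. Two bonds form, C8-C6 and O1-C7. C8-S2 drops to a single bond. C6-C7, a triple bond in the alkyne, is a double bond in the ring.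

So one saddle point lies between these two ends. Which number do we call its barrier? How far does that number move when we change the kind of energy, and how far when we change the zero?

We need a convention for the board: unless the sentence names something else, read every energy as electronic energy at ωB97M-V/def2-TZVP on geometries from B3LYP-D3(BJ)/def2-SVP in the gas phase and every barrier as measured from the separated molecules. For this saddle point the calculation gives a barrier that comes to 22.4 kcal/mol above the separated molecules, in electronic energy at ωB97M-V/def2-TZVP//B3LYP-D3(BJ)/def2-SVP in the gas phase.

Now we go through the kinds of energy, one line each. Next on the board comes a barrier that comes to 23.3 kcal/mol above the separated molecules, in electronic energy with zero-point energy at ωB97M-V/def2-TZVP//B3LYP-D3(BJ)/def2-SVP in the gas phase. Under it we write a barrier that comes to 22.7 kcal/mol above the separated molecules, in enthalpy at ωB97M-V/def2-TZVP//B3LYP-D3(BJ)/def2-SVP in the gas phase. The line after that holds a barrier that comes to 36.2 kcal/mol above the separated molecules, in free energy (harmonic, 1 atm) at ωB97M-V/def2-TZVP//B3LYP-D3(BJ)/def2-SVP in the gas phase. Changing the treatment of the low modes brings us to a barrier that comes to 36.9 kcal/mol above the separated molecules, in free energy (low modes after Grimme, 1 atm) at ωB97M-V/def2-TZVP//B3LYP-D3(BJ)/def2-SVP in the gas phase.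

The standard state of a free energy for dissolved molecules is the fixed concentration of each species to which that value refers. With the harmonic treatment, this change of reference brings us to a barrier that comes to 34.3 kcal/mol above the separated molecules, in free energy (harmonic, 1 M) at ωB97M-V/def2-TZVP//B3LYP-D3(BJ)/def2-SVP in the gas phase. With the low-mode treatment we arrive at a barrier that comes to 35.0 kcal/mol above the separated molecules, in free energy (low modes after Grimme, 1 M) at ωB97M-V/def2-TZVP//B3LYP-D3(BJ)/def2-SVP in the gas phase.

From where do we count? The calculation also has a barrier that comes to 27.4 kcal/mol above the complex of the two partners, in electronic energy at ωB97M-V/def2-TZVP//B3LYP-D3(BJ)/def2-SVP in the gas phase. The free-energy line from the same zero carries a barrier that comes to 29.1 kcal/mol above the complex of the two partners, in free energy (low modes after Grimme, 1 atm) at ωB97M-V/def2-TZVP//B3LYP-D3(BJ)/def2-SVP in the gas phase.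

How far apart do the two zeros lie? Counted from the complex of the two partners the barrier in electronic energy at B3LYP-D3(BJ)/def2-SVP in the gas phase is 7.9 kcal/mol higher than counted from the separated molecules. The depth of the complex is no sharp number here: in a double-zeta basis close partners borrow each other's basis functions, and that lowers both the complex and the transition state by a few kcal/mol against the separated molecules.

Where does the step lead?

The path has a -53.5 kcal/mol reaction energy between the minima at the two ends of the path, in electronic energy at B3LYP-D3(BJ)/def2-SVP in the gas phase.

The step has a -46.2 kcal/mol reaction energy between the minima at the two ends of the path, in electronic energy at ωB97M-V/def2-TZVP//B3LYP-D3(BJ)/def2-SVP in the gas phase.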